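`COC(=O)[C:4]1=[CH:2][C@@H:8]2[C@H](C)[C@H](SC)[C@H:9]1[O:5][C:6]2=O`

A methyl ester group sits on C4, a methylsulfanyl group on the ring carbon next to C9 and a methyl group on the ring carbon next to C8 in the reaction as drawn, `COC(=O)[C:4]1=[CH:2][C@@H:8]2[C@H](C)[C@H](SC)[C@H:9]1[O:5][C:6]2=O>>COC(=O)[C:4]1=[CH:9][C@@H](SC)[C@@H](C)[CH:8]=[CH:2]1.O=[C:6]=[O:5]`. As drawn, from left to right, this step is a retro-Diels-Alder loss of carbon dioxide from the bicyclic adduct of a 2-pyrone and an alkene. The reactant, `COC(=O)[C:4]1=[CH:2][C@H:8]2[C:6](=O)[O:5][C@@H:9]1[C@@H](SC)[C@H]2C`, is a bicyclic lactone in which three bridges of two atoms each join the bridgehead carbons C8 and C9. One bridge holds the double bond between C2 and C4, a second holds the two saturated carbons with their substituents, and the third is the lactone link of C6 and O5, with a carbonyl oxygen on C6. The product side has two molecules. One is `COC(=O)[C:4]1=[CH:9][C@@H](SC)[C@@H](C)[CH:8]=[CH:2]1`, a six-membered carbon ring with two conjugated double bonds. The other is `O=[C:6]=[O:5]`, carbon dioxide, made up of C6, O5 and the carbonyl oxygen of the reactant. Two bonds break: C8-C6 and C9-O5, the two links between the bridgeheads and the lactone bridge. No new bond joins atoms that were apart in the reactant. The new bonding lies in the changed bond orders: C8-C2 rises to a double bond, C4-C9 rises to a double bond, and C2-C4 drops to a single bond. In the carbon dioxide, O5-C6 rises to a double bond. C8 and C9, saturated carbons in the reactant, are alkene carbons in the product. The ester group stands on an inner carbon of the diene C9, C4, C2, C8 in the product. Geometries, harmonic frequencies and energies are all computed at B3LYP-D3(BJ)/def2-SVP in the gas phase; each reaction energy is the difference between the separate, relaxed molecules of the two sides: what the product side has, less what the reactant side has; in this class one molecule becomes two. The electronic reaction energy of this step, -4.3 kcal/mol, becomes -8.0 kcal/mol with zero-point energy: the correction amounts to -3.7 kcal/mol. Every vibration keeps some energy even at absolute zero, its zero-point energy; two molecules made from one have fewer vibrations together than the one had. Taking every class together, over 8,144 computed steps in which one molecule becomes two, none larger than 24 non-hydrogen atoms, -3.8 kcal/mol is the median correction, and from -5.0 kcal/mol to -2.4 kcal/mol lie four in five; where no class is known, take 3.8 kcal/mol off the electronic reaction energy and keep a margin of 1.4 kcal/mol. -3.6 kcal/mol is the median correction of 384 counted steps of this one class; four in five of them lie from -3.8 kcal/mol to -3.1 kcal/mol; this step lies inside that range. To estimate the reaction energy with zero-point energy of a further step of this class, take 3.6 kcal/mol off its electronic reaction energy and allow 0.5 kcal/mol, as far as that range reaches from the median; it is the correction's spread that the margin measures: how accurate the reaction energy is at this level is another matter. For this step the count of molecules alone leads to -8.1 kcal/mol, the calculation to -8.0 kcal/mol: a gap of 0.1 kcal/mol, inside the count's margin of 1.4 kcal/mol. By the class's median, -4.3 kcal/mol less 3.6 kcal/mol, the estimate for this step is -7.9 kcal/mol: a gap of 0.1 kcal/mol to the computed -8.0 kcal/mol, inside the class's margin of 0.5 kcal/mol; of the two rules neither lands nearer.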